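Which bonds have to be made and broken in `COC[S@@:1](=O)[O:5][CH2:4][C:3]#[CH:8]>>COC[S@:1](=O)([CH:8]=[C:3]=[CH2:4])=[O:5]`, and what sits at the reacting atoms?

C8-S1 has to be made and C4-O5 has to be broken. As drawn, from left to right, this step is a [2,3] rearrangement of a propargyl sulfinate to an allenyl sulfone. Take the reactant, `[CH:8]#[C:3][CH2:4][O:5][S@:1](=O)COC`. Its sulfur, S1, carries an oxo oxygen, a methoxymethyl group and O5, and O5 links it to the methylene carbon C4. C4 stands on the alkyne carbon C3, and C3 is triply bonded to C8, the terminal carbon, which bears one hydrogen. In the product, `[CH2:4]=[C:3]=[CH:8][S:1](=O)(=[O:5])COC`, O5 has lost C4 and O5-S1 rises to a double bond, so S1 holds two oxo oxygens. S1 is now bonded directly to C8. The carbons C8, C3 and C4 form an allene: C8-C3 is a double bond where it was triple, and C3-C4 rises to a double bond. C4 ends as a terminal methylene.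

Each reaction energy is taken between the reactant and the product, each at its lowest located minimum; electronic energies in the gas phase are used throughout; only the level of the energy changes: the geometries are those of B3LYP-D3(BJ)/def2-SVP. For this step the calculation gives a reaction energy of -0.8 kcal/mol at B3LYP/def2-SVP and of -1.4 kcal/mol at B3LYP-D3(BJ)/def2-SVP; that is a shift of -0.6 kcal/mol. Among the 78 steps counted for this class, the shift has a median of -2.6 kcal/mol, eight of ten from -4.3 kcal/mol to -0.1 kcal/mol; among those counted, this step lies inside that span. With a further step of this class in hand, the reaction energy at B3LYP-D3(BJ)/def2-SVP is estimated as the one at B3LYP/def2-SVP less 2.6 kcal/mol, with a margin of 2.5 kcal/mol, that span's farthest reach from its median; it is the shift's spread that the margin measures: how near either level comes to the true value is another matter. For this step the rule yields -0.8 kcal/mol less 2.6 kcal/mol, that is -3.4 kcal/mol; the calculation at B3LYP-D3(BJ)/def2-SVP has -1.4 kcal/mol; the difference, 2.0 kcal/mol, is inside the margin. The def2-SVP basis is too small for the bonds of oxidised sulfur. B3LYP-D3(BJ)/def2-SVP puts this step's reaction energy too high: on the same geometries ωB97M-V/def2-TZVP gives -15.1 kcal/mol.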